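In `C[Si](C)(C)O[C@@:9]1(C)[CH:1]=[CH:8][C:3]1=O>>C[Si](C)(C)O/[C:9](C)=[CH:1]\[CH:8]=[C:3]=O` the one bond that has to break is C3-C9, and none forms. Three neighbouring bonds have to be rewritten as well: C8-C1 drops to a single bond, while C1-C9 and C3-C8 each rise to a double bond. As drawn, from left to right, this step is an electrocyclic ring opening of a cyclobutenone to a vinylketene.

As a synthetic chemist, I begin by looking at what is attached where. The reactant as drawn has a four-membered ring. C3 carries the ketone oxygen, while C9 carries a methyl group and a trimethylsilyloxy group. C1 and C8 each carry one hydrogen. In the product, C3 has double bonds to both C8 and its oxygen, and the silicon-bearing oxygen stays on C9.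

That leaves some practical questions. How long is C3-C9 at the saddle point, and how much of that bond remains there? How have the three neighbouring bonds changed by then? Does either end of the breaking bond pick up charge? Where on the path does the saddle point lie, how much energy does it take to get there, and where does the step finish?

By bond order is meant the Wiberg bond order in the IAO basis, by charge the IAO charge, at B3LYP-D3(BJ)/def2-SVP. The calculation starts from a C3-C9 distance of 1.58 Å at the reactant end of the path and reaches a C3-C9 distance of 2.11 Å at the transition state. The stretched bond has a bond order of 0.41 for C3-C9, and C3-C9 stands at 58% of its change in bond order. The neighbouring bonds at that point show a bond order of 1.36 for C3-C8, a bond order of 1.27 for C1-C9 and a bond order of 1.41 for C8-C1. Along the path the bonds change in one stage. This is a central transition state.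

Now for the two ends of the breaking bond. The computed structures put a charge of 0.35 e on C3 at the reactant end of the path and a charge of 0.35 e on C3 at the transition state. The same comparison for the other end gives a charge of 0.19 e on C9 at the reactant end of the path and a charge of 0.16 e on C9 at the transition state.

That leaves the energy, the number I care about when planning a reaction. Unless something else is named, an energy here is an electronic energy at ωB97M-V/def2-TZVP on geometries from B3LYP-D3(BJ)/def2-SVP in the gas phase, and a barrier is counted from the reactant at its lowest located minimum. The climb to the saddle point comes out as a barrier of 37.0 kcal/mol above the reactant at its lowest located minimum, in electronic energy at ωB97M-V/def2-TZVP//B3LYP-D3(BJ)/def2-SVP in the gas phase. The step finishes with a reaction energy of -7.0 kcal/mol between the reactant and the product, each at its lowest located minimum, in electronic energy at ωB97M-V/def2-TZVP//B3LYP-D3(BJ)/def2-SVP in the gas phase.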